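The alkyne `[CH:6]#[C:1]COC(F)(F)F` is terminal: C6 carries one hydrogen, and C1 carries a methylene group whose carbon is bonded to the oxygen of a trifluoromethyl ether. The partner `ClB(Cl)Cl` is boron trichloride. The reaction as drawn is `FC(F)(F)OC[C:1]#[CH:6].Cl[B:5](Cl)[Cl:9]>>FC(F)(F)OC/[C:1](=[CH:6]/[B:5](Cl)Cl)[Cl:9]`. As drawn, from left to right, this step is a haloboration of an alkyne, boron and the halogen adding to one side over four centres. On the alkyne side the reacting atoms are C1 and C6, joined by a triple bond; on the boron side they are B5 and Cl9, one of the three chlorine atoms on boron. The B5-Cl9 bond breaks, and Cl9 passes to C1, where C1-Cl9 forms. At the terminal carbon, C6-B5 forms. C6-C1 drops to a double bond. In the product `FC(F)(F)OC/[C:1]([Cl:9])=[CH:6]/[B:5](Cl)Cl`, C6 bears hydrogen and a dichloroboryl group, C1 bears chlorine and the methylene group, and as drawn the methylene group and B5 stand trans across the double bond. Gas phase, electronic energies, barriers from the separated molecules; the geometries come from B3LYP-D3(BJ)/def2-SVP. -6.8 kcal/mol: by so much this step's barrier moves from B3LYP/def2-SVP, 20.7 kcal/mol, to B3LYP-D3(BJ)/def2-SVP, 13.9 kcal/mol. In its class, 53 steps computed alike, the same change comes to -8.0 kcal/mol in the median and to between -10.4 kcal/mol and -6.1 kcal/mol in eight of ten: this step lies inside that span. For a next step of this class computed alike, add the class's median to its barrier at B3LYP/def2-SVP and allow 2.4 kcal/mol either way for the barrier at B3LYP-D3(BJ)/def2-SVP: eight of ten or more of the counted steps lay inside. Left as it stands, this step's 20.7 kcal/mol at B3LYP/def2-SVP lies 6.8 kcal/mol from its barrier at B3LYP-D3(BJ)/def2-SVP; the class's median added gives a sum of 12.7 kcal/mol, 1.2 kcal/mol away: within the allowance. This step is itself among the 53 steps counted.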